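Student: How high is the barrier for this step, and how does the figure depend on the level at which it is evaluated?

Tutor: Start with the bonds. In `[CH2:3]=[CH2:1].C[N:5](C)[CH:2](O)[OH:6]>>O[CH:2]=[O:6].C[N:5](C)[CH2:1][CH3:3]` two bonds form, C3-H6 and C1-N5. Two bonds break, H6-O6 and N5-C2. The drawn structures show two further changes: C2-O6 rises to a double bond, and C1-C3 drops to a single bond. The reactants are the alkene `[CH2:3]=[CH2:1]` and the amino diol `C[N:5](C)[CH:2](O)[OH:6]`. N5 leaves C2 and attaches to one alkene carbon, while H6 leaves O6 and goes to the other alkene carbon. What remains of the diol is `[O:6]=[CH:2]O`, and the alkene ends up as the ethyl group of `[CH3:3][CH2:1][N:5](C)C`. Follow the reacting atoms round: C1, C3, H6, O6, C2, N5 and back to C1. At the saddle point these atoms form a ring of six.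

The saddle point and the minima on both sides were optimised at B3LYP-D3(BJ)/def2-SVP; each further level is a single point on those structures. Now an energy is needed, and a convention with it: what follows is electronic energy at B3LYP-D3(BJ)/def2-SVP in the gas phase wherever nothing else is named, with each barrier counted from the separated molecules. How high is the climb at the level of the geometries? The calculation finds a 21.5 kcal/mol barrier in electronic energy above the separated molecules at B3LYP-D3(BJ)/def2-SVP in the gas phase. And where do the products lie? The same treatment yields a reaction energy of -24.2 kcal/mol in electronic energy between the separate, relaxed molecules of the two sides at B3LYP-D3(BJ)/def2-SVP in the gas phase.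

What does each other level give for the same structures? Take them by name, one after another. Next comes a 28.2 kcal/mol barrier in electronic energy above the separated molecules at B3LYP/def2-SVP//B3LYP-D3(BJ)/def2-SVP in the gas phase. Against the level of the geometries, going from B3LYP-D3(BJ)/def2-SVP to B3LYP/def2-SVP//B3LYP-D3(BJ)/def2-SVP, in electronic energy in the gas phase, raises the barrier, counted from the separated molecules, by 6.7 kcal/mol. Its companion is a reaction energy of -24.4 kcal/mol in electronic energy between the separate, relaxed molecules of the two sides at B3LYP/def2-SVP//B3LYP-D3(BJ)/def2-SVP in the gas phase.

Then the two levels with the other basis set. One of them has a 27.0 kcal/mol barrier in electronic energy above the separated molecules at M06-2X/def2-TZVP//B3LYP-D3(BJ)/def2-SVP in the gas phase, and going from B3LYP-D3(BJ)/def2-SVP to M06-2X/def2-TZVP//B3LYP-D3(BJ)/def2-SVP, in electronic energy in the gas phase, raises the barrier, counted from the separated molecules, by 5.5 kcal/mol. For the products it has a reaction energy of -19.5 kcal/mol in electronic energy between the separate, relaxed molecules of the two sides at M06-2X/def2-TZVP//B3LYP-D3(BJ)/def2-SVP in the gas phase. The remaining level comes with a 27.7 kcal/mol barrier in electronic energy above the separated molecules at ωB97M-V/def2-TZVP//B3LYP-D3(BJ)/def2-SVP in the gas phase, beside a reaction energy of -21.3 kcal/mol in electronic energy between the separate, relaxed molecules of the two sides at ωB97M-V/def2-TZVP//B3LYP-D3(BJ)/def2-SVP in the gas phase. As for its shift, going from B3LYP-D3(BJ)/def2-SVP to ωB97M-V/def2-TZVP//B3LYP-D3(BJ)/def2-SVP, in electronic energy in the gas phase, raises the barrier, counted from the separated molecules, by 6.2 kcal/mol.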